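In `CCCC[C:2](C)=[O+:9][BH3-:3]>>CCCC[C@@H:2](C)[O:9][BH2:3]`, the carbonyl carbon C2 carries a methyl group and an unbranched butyl chain, and its oxygen O9 is bonded to the boron atom B3, which carries H3 and two further hydrogens. The step drawn here, read from left to right, is a hydride shift from boron to carbon in the Lewis adduct of a borane and a carbonyl compound.

The molecule on the left is a ketone with borane bound through the carbonyl oxygen. As drawn, O9 has a formal plus charge, B3 has a formal minus charge, and the molecule as a whole is neutral. C2 is joined by a double bond to O9 and by single bonds to the methyl group and the butyl chain, and it bears no hydrogen. The chain of bonds from H3 to C2 runs through B3 and O9. Neither molecule as drawn has a ring.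

One bond forms in this step: H3-C2. One bond breaks: B3-H3. The hydrogen H3 therefore ends up on carbon, with the two other hydrogens staying on boron. C2-O9 drops to a single bond. B3-O9 is drawn as a single bond on both sides. No bond in the methyl group or the butyl chain changes.

The molecule on the right is an alkoxyborane with no formal charges. C2 now bears four different groups, namely the former H3, O9, the methyl group and the butyl chain, and the drawing gives this carbon a defined configuration. O9 bears C2 and B3, and B3 bears O9 and two hydrogens.

Counted from the reactant at its lowest located minimum; in this class one molecule passes through the saddle point; all at B3LYP-D3(BJ)/def2-SVP in the gas phase, the geometries and harmonic frequencies too. The energy that vibrations keep at absolute zero, the zero-point energy, differs between starting point and saddle point: that difference is added. A correction of -1.1 kcal/mol leads from 18.0 kcal/mol in electronic energy to 16.9 kcal/mol with zero-point energy. Four in five of 177 counted reactions of the class show a correction from -1.2 kcal/mol to -0.7 kcal/mol, median -0.9 kcal/mol. What to try on a further reaction of the class: take off 0.9 kcal/mol, allow a margin of 0.3 kcal/mol; at least four cases in five stayed inside that. What the median correction gives here, 17.1 kcal/mol, misses the computed 16.9 kcal/mol by 0.2 kcal/mol: inside the margin.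

How often such an estimate holds was counted on some computed cases of the class; for further cases it may hold less often.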